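I begin with the drawing. The aryl azide `[N-]=[N+]=Nc1cccc(F)c1` meets the alkene `C=C(C)CC#N` in one member and the alkene `C=C(C)C(=O)C(F)(F)F` in the other. The reaction of the cyanomethyl member is `Fc1cccc([N:9]=[N+:4]=[N-:7])c1.C[C:5](CC#N)=[CH2:3]>>C[C@:5]1(CC#N)[N:9](c2cccc(F)c2)[N:4]=[N:7][CH2:3]1`, and that of the trifluoroacetyl member is `Fc1cccc([N:9]=[N+:4]=[N-:7])c1.C[C:5](C(=O)C(F)(F)F)=[CH2:3]>>C[C@:5]1(C(=O)C(F)(F)F)[N:9](c2cccc(F)c2)[N:4]=[N:7][CH2:3]1`. Two bonds form: N9-C5 and N7-C3. The ring of the product has five atoms. C3 carries only hydrogens. C5 bears a methyl group and the group that varies. In the cyanomethyl member, the cyano group stands one carbon away from C5. In the trifluoroacetyl member, the carbonyl carbon is bonded directly to C5, and it carries a trifluoromethyl group. I commit to that reading: the change sits directly on C5, an atom that gains a bond.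

What should this change do? The forecaster reasoned that the cyano group was insulated from the double bond by a saturated carbon. It reasoned that this alkene would be an ordinary olefin. The forecaster reasoned that the carbonyl of the trifluoroacetyl member would be conjugated with the double bond. It thought the trifluoromethyl group would make that carbonyl exceptionally poor in electrons. The forecaster expected the empty orbital of the alkene to fall in energy and the interaction with the filled orbital of the azide to grow. The forecaster expected the trifluoroacetyl member to have the lower barrier by a clear margin.

What follows is electronic energy at ωB97M-V/def2-TZVP on geometries from B3LYP-D3(BJ)/def2-SVP in the gas phase, with each barrier counted from the separated molecules, wherever nothing else is named. On the direction, the blind forecast that the trifluoroacetyl member would have the lower barrier holds: the barrier in electronic energy above the separated molecules at ωB97M-V/def2-TZVP//B3LYP-D3(BJ)/def2-SVP in the gas phase for the cyanomethyl member, 18.9 kcal/mol, is higher than that for the trifluoroacetyl member, 16.8 kcal/mol. The blind forecast of 5.0 kcal/mol for the gap by which the trifluoroacetyl member would lie below the other, both barriers taken in electronic energy above the separated molecules at ωB97M-V/def2-TZVP//B3LYP-D3(BJ)/def2-SVP in the gas phase, came out 2.9 kcal/mol too large. Between the two members, the barrier in electronic energy above the separated molecules at ωB97M-V/def2-TZVP//B3LYP-D3(BJ)/def2-SVP in the gas phase of the cyanomethyl member lies 2.1 kcal/mol above that of the trifluoroacetyl member.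

Now I go to each transition state. By bond order is meant the Wiberg bond order in the IAO basis, by charge the IAO charge, at B3LYP-D3(BJ)/def2-SVP. The varied group stands on C5, so I take that atom now. At this carbon, the charge on C5 at the transition state of the trifluoroacetyl member, 0.00 e, is more negative than that at the transition state of the cyanomethyl member, 0.07 e. I move to its partner in the forming bond, where the charge on N9 at the transition state of the trifluoroacetyl member, -0.18 e, is more positive than that at the transition state of the cyanomethyl member, -0.21 e. Then I cross to the methylene end, where the charge on C3 at the transition state of the cyanomethyl member, -0.29 e, is more negative than that at the transition state of the trifluoroacetyl member, -0.25 e.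

How evenly do the two forming bonds change? The synchronicity at the transition state of the cyanomethyl member, 0.85, is larger than that at the transition state of the trifluoroacetyl member, 0.71. I look inside one member. At the transition state of the trifluoroacetyl member, N7-C3 is further along than N9-C5. I set the pair side by side again: the two members are about the same in the mean share of their change in bond order that the two forming bonds have made and the charge on N7, all at the transition state. The transition state is early in both members.

Where does the step end? The reaction energy in electronic energy between the separate, relaxed molecules of the two sides at ωB97M-V/def2-TZVP//B3LYP-D3(BJ)/def2-SVP in the gas phase for the trifluoroacetyl member, -26.1 kcal/mol, is higher than that for the cyanomethyl member, -28.2 kcal/mol.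

I look at the pair once more, with the barriers from the geometry step. The barrier in electronic energy above the separated molecules at B3LYP-D3(BJ)/def2-SVP in the gas phase for the trifluoroacetyl member, 9.5 kcal/mol, is lower than that for the cyanomethyl member, 12.3 kcal/mol.

Does the charge on C3 go along with the barrier here?

In this pair the lower barrier in electronic energy above the separated molecules at ωB97M-V/def2-TZVP//B3LYP-D3(BJ)/def2-SVP in the gas phase goes with the less negative charge on C3 at the transition state.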